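I take the step as drawn: `c1ccc(C(/C=C/c2[c:3](c(OC)cc(Br)c2)[O-:4])=O)cc1.c1cc(ccc1[CH2:6][Br:7])F>>c1(ccccc1)C(/C=C/c1[c:3]([O:4][CH2:6]c2ccc(cc2)F)c(cc(c1)Br)OC)=O.[Br-:7]`.

The forecaster reasoned that O4 would attack the back side of C6 while bromide would leave from the opposite side. I note that thought and go on with its reasoning. The forecaster judged the nucleophile a weak one for an anion. It reasoned that the charge would spread into the ring and through the vinyl ketone onto the carbonyl oxygen. The ring bromine was expected to withdraw further. The neighbouring methoxy group should add lone-pair repulsion, with little compensating donation at the oxygen. All of this should raise the barrier compared with plain phenoxide, since charge would have to be pulled back onto O4.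

Now the other partner. The forecaster expected the electrophile to offset this in part. It reasoned that the aryl ring would stabilise the nearly planar carbon at the transition state. Bromide should be a good leaving group. The para fluorine should matter little. The forecaster concluded with one figure for the barrier.

Next, the geometry. The forecaster pictured a somewhat loose transition state. It guessed one length for O4-C6 and one for C6-Br7 there.

I turn to the calculation. As drawn, the step is a displacement of halide from an alkyl halide by an aryloxide. As drawn, O4-C6 forms and C6-Br7 breaks. The origin of the energies and geometries is the neural network potential OrbMol v2. The scale is gas-phase electronic energy, from the complex of the two partners, unless noted.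

How high is the climb? This step carries a 14.9 kcal/mol barrier. The blind guess of 14.0 kcal/mol for the barrier turned out 0.9 kcal/mol too low. The path was followed from a single starting conformer.

I commit to the saddle point now, and I want its shape. The computed structure shows an angle O4-C6-Br7 of 166° in the transition state.

Then the bonds themselves. GFN2-xTB gave charges and Wiberg bond orders. The same structure gives O4-C6 with a bond order of 0.30 in the transition state, C6-Br7 with a bond order of 0.46 and C3-O4 with a bond order of 1.35.

Lengths remain, one bond at a time. The breaking bond comes up now. The reactant side has C6-Br7 at 1.99 Å at the start of the path, and the saddle point has C6-Br7 measuring 2.51 Å at the saddle point. The guess of 2.36 Å for C6-Br7 proved 0.15 Å too short.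

One bond is left, the forming one. The product side has O4-C6 measuring 1.46 Å at the path's product end, and the saddle point has O4-C6 measuring 2.04 Å in the transition structure. The forecast of 2.00 Å for O4-C6 lay 0.04 Å too short. The potential aims to copy ωB97M-V with def2-TZVPD.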